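`C[C:9](=[O:10])[C:4](c1ccncc1)=[C:1]=[O:6].C[C:2]#[C:5]C`

An acetyl group and a pyridine ring sit on C4 in the reaction `C[C:9](=[O:10])[C:4](c1ccncc1)=[C:1]=[O:6].C[C:2]#[C:5]C>>C[c:9]1[o:10][c:2](C)[c:5](C)[c:1](=[O:6])[c:4]1-c1ccncc1`. As drawn, from left to right, this step is a [4+2] cycloaddition of an alpha-oxoketene with an alkyne to a 4H-pyran-4-one. In `C[C:9](=[O:10])[C:4](c1ccncc1)=[C:1]=[O:6]` the chain of reacting atoms runs O10, C9, C4, C1. C9 is the carbonyl carbon of the acetyl group: it bears a methyl group and the double-bonded O10, and a single bond joins it to C4. C4 bears the pyridine ring, attached through the ring carbon opposite the ring nitrogen, and a double bond joins it to C1. C1 is the central carbon of the ketene unit and bears the double-bonded O6. The alkyne `C[C:2]#[C:5]C` is symmetrical as drawn: a triple bond joins C2 and C5, and each of these carbons bears one methyl group. O10 and C1, the two ends of the chain, are the atoms that bond to the alkyne. O10-C2 forms, and C1-C5 forms. C9-C4 rises to a double bond. O10-C9 drops to a single bond, and C4-C1 drops to a single bond. C2-C5 drops to a double bond. The product `C[c:9]1[o:10][c:2](C)[c:5](C)[c:1](=[O:6])[c:4]1-c1ccncc1` has a new six-membered ring, closed by the two new bonds, with O10 as its one oxygen atom. In this ring C1 bears O6 as a ketone oxygen, C4 bears the pyridine ring, and C9, C2 and C5 each bear a methyl group. Counted from the separated molecules: electronic energies, gas phase, geometries from B3LYP-D3(BJ)/def2-SVP throughout. At M06-2X/def2-TZVP this step's barrier is 22.7 kcal/mol, at ωB97M-V/def2-TZVP 21.0 kcal/mol: a move by -1.7 kcal/mol. Eight of ten of the 127 steps of its class computed alike show a move between -1.6 kcal/mol and -0.3 kcal/mol, with a median of -1.0 kcal/mol: this step lies under the lower end of that span. In eight of ten or more of these steps the class's median, added to the barrier at M06-2X/def2-TZVP, gave the barrier at ωB97M-V/def2-TZVP to within 0.7 kcal/mol: on a next step of the class computed alike allow for that much. For this step too the sum came within the allowance: 21.7 kcal/mol, 0.7 kcal/mol from its barrier at ωB97M-V/def2-TZVP; that allowance is the span's longer side: a step can lie beyond the nearer end of the span and within the allowance; without the median added the miss is 1.7 kcal/mol; this step is one of the 127 steps counted.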